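`[CH:1]#[N+:4][S-:5].CO/[CH:3]=[CH:2]/C=O>>CO[C@H:3]1[CH:1]=[N:4][S:5][C@@H:2]1C=O`

`C[C:1]#[N+:4][S-:5].CO/[CH:3]=[CH:2]/C=O>>CO[C@H:3]1[C:1](C)=[N:4][S:5][C@@H:2]1C=O`

As drawn, from left to right, either reaction is a 1,3-dipolar cycloaddition of a nitrile sulfide to an alkene.

One change separates the two reactions: the hydrogen member carries a hydrogen atom on C1 of the nitrile sulfide, the methyl member a methyl group there. Everything else in the two drawings is the same. In each nitrile sulfide, C1 is triple-bonded to N4 and N4 is bonded to S5; N4 bears the formal positive charge and S5 the formal negative charge. The partner is the same alkene in both members: C3 and C2 are joined by a double bond, C3 carries a methoxy group, C2 carries an aldehyde group, and the two groups stand trans across that bond. In both reactions two bonds form, C1-C3 and S5-C2, and no bond breaks as drawn. C3-C2 drops to a single bond. C1-N4 is drawn triple in the reactant and double in the product. The changed group stands directly on C1, an atom that gains a bond in the reaction. Each product is a five-membered ring of three carbons, one nitrogen and one sulfur. In that ring C1 is double-bonded to N4, the methoxy group stands on C3 and the aldehyde group stands on C2; the product of the methyl member keeps its methyl group on C1.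

One set of geometries, from the gas phase, serves both media; every barrier below is an electronic energy at B3LYP-D3(BJ)/def2-SVP; a gap is called only where it is larger than 1.0 kcal/mol; both members' barriers are counted from the separated molecules.

In the gas phase one finds a barrier of 6.2 kcal/mol for the hydrogen member and of 5.8 kcal/mol for the methyl member, a gap of 0.4 kcal/mol: too close to call.

In a conductor-like polarizable continuum model of acetonitrile the calculation gives 10.4 kcal/mol for the hydrogen member and 11.7 kcal/mol for the methyl member: the two lie 1.3 kcal/mol apart, and the hydrogen member has the lower barrier.

The hydrogen member's barrier moves by +4.2 kcal/mol from the gas phase to the conductor-like model of acetonitrile, the methyl member's by +5.9 kcal/mol; the gap between the two, counted as the methyl member's barrier less the hydrogen member's, changes from -0.4 kcal/mol to +1.3 kcal/mol, by 1.7 kcal/mol.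

Taking the counted pairs of the class together, 522 pairs of 364 reactions, by size, the median move is 2.9 kcal/mol for a barrier and 0.6 kcal/mol for a gap, and eight gaps of ten move by 1.2 kcal/mol or less; among the 284 pairs with a called gap in the gas phase the order is the same in the conductor-like model of acetonitrile for 235, the other way round for 1 and too close to call for 48; this pair is among those counted.

For a further pair of this class, take the gap in the gas phase as the estimate of the gap in the conductor-like model of acetonitrile, usually to within 1.2 kcal/mol; a single barrier is another matter: its median move, 2.9 kcal/mol, is at least twice the gap's, 0.6 kcal/mol; how true the continuum model is lies outside these numbers.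

This pair's own move of the gap, 1.7 kcal/mol, lies beyond the 1.2 kcal/mol that covers eight cases of ten; too close to call in the gas phase, the pair's order is called in the conductor-like model of acetonitrile: the hydrogen member has the lower barrier.

How often such an estimate holds was counted on some computed cases of the class; for further cases it may hold less often.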